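`C[B:7](C)[CH2:6][C:8](c1ccccc1F)=[O:9]`

In the reactant, boron B7 carries two methyl groups and the methylene carbon C6. C6 is bonded to the carbonyl carbon C8, which also bears the oxygen O9 and a phenyl ring with a fluorine atom at the ortho position. The reaction as drawn is `C[B:7](C)[CH2:6][C:8](c1ccccc1F)=[O:9]>>C[B:7](C)[O:9][C:8](c1ccccc1F)=[CH2:6]`. As drawn, from left to right, this step is a 1,3-shift of boron from carbon to oxygen in an alpha-boryl ketone. The B7-O9 bond forms and the B7-C6 bond breaks. C6-C8 rises to a double bond, and C8-O9 drops to a single bond. The two methyl groups and the fluorinated ring are drawn alike on both sides. The drawing gives no height for the saddle point between these two structures. How high is it? And how does the number for that one saddle point move from one kind of energy to the next?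

Barriers are counted from the reactant at its lowest located minimum; unless something else is named they are given in electronic energy, in the gas phase, at ωB97M-V/def2-TZVP//B3LYP-D3(BJ)/def2-SVP. The step has a barrier of 10.2 kcal/mol in electronic energy above the reactant at its lowest located minimum at ωB97M-V/def2-TZVP//B3LYP-D3(BJ)/def2-SVP in the gas phase. With the vibrations counted at their zero point, the step has a barrier of 10.1 kcal/mol in electronic energy with zero-point energy above the reactant at its lowest located minimum at ωB97M-V/def2-TZVP//B3LYP-D3(BJ)/def2-SVP in the gas phase. Going from electronic energy to electronic energy with zero-point energy at B3LYP-D3(BJ)/def2-SVP in the gas phase moves the barrier, counted from the reactant at its lowest located minimum, by 0.1 kcal/mol, which counts as about the same.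

The enthalpy of activation is the enthalpy difference between the saddle point and the reactant, which contains the zero-point energy and the thermal energy of molecular motion at constant pressure. In this kind of energy, the step shows a barrier of 9.5 kcal/mol in enthalpy above the reactant at its lowest located minimum at ωB97M-V/def2-TZVP//B3LYP-D3(BJ)/def2-SVP in the gas phase. Going from electronic energy to enthalpy at B3LYP-D3(BJ)/def2-SVP in the gas phase moves the barrier, counted from the reactant at its lowest located minimum, by 0.7 kcal/mol, which counts as about the same.

With every vibration treated as harmonic, the step has a barrier of 11.4 kcal/mol in free energy (harmonic, 1 atm) above the reactant at its lowest located minimum at ωB97M-V/def2-TZVP//B3LYP-D3(BJ)/def2-SVP in the gas phase. Going from electronic energy to free energy (harmonic, 1 atm) at B3LYP-D3(BJ)/def2-SVP in the gas phase raises the barrier, counted from the reactant at its lowest located minimum, by 1.2 kcal/mol. With the low modes after Grimme, the step shows a barrier of 10.9 kcal/mol in free energy (low modes after Grimme, 1 atm) above the reactant at its lowest located minimum at ωB97M-V/def2-TZVP//B3LYP-D3(BJ)/def2-SVP in the gas phase. Going from electronic energy to free energy (low modes after Grimme, 1 atm) at B3LYP-D3(BJ)/def2-SVP in the gas phase moves the barrier, counted from the reactant at its lowest located minimum, by 0.7 kcal/mol, which counts as about the same.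

The standard state is the remaining choice on this path through the energies. The step then has a barrier of 11.4 kcal/mol in free energy (harmonic, 1 M) above the reactant at its lowest located minimum at ωB97M-V/def2-TZVP//B3LYP-D3(BJ)/def2-SVP in the gas phase. Going from electronic energy to free energy (harmonic, 1 M) at B3LYP-D3(BJ)/def2-SVP in the gas phase raises the barrier, counted from the reactant at its lowest located minimum, by 1.2 kcal/mol. For the low modes after Grimme, the step shows a barrier of 10.9 kcal/mol in free energy (low modes after Grimme, 1 M) above the reactant at its lowest located minimum at ωB97M-V/def2-TZVP//B3LYP-D3(BJ)/def2-SVP in the gas phase. Going from electronic energy to free energy (low modes after Grimme, 1 M) at B3LYP-D3(BJ)/def2-SVP in the gas phase moves the barrier, counted from the reactant at its lowest located minimum, by 0.7 kcal/mol, which counts as about the same.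

Where does the step lead? Its product is `[CH2:6]=[C:8]([O:9][B:7](C)C)c1ccccc1F`, in which B7 is bonded to O9 and C6 is the methylene end of a carbon-carbon double bond to C8. The step has a -18.4 kcal/mol reaction energy in electronic energy between the minima at the two ends of the path at B3LYP-D3(BJ)/def2-SVP in the gas phase. The step has a -17.7 kcal/mol reaction energy in electronic energy between the minima at the two ends of the path at ωB97M-V/def2-TZVP//B3LYP-D3(BJ)/def2-SVP in the gas phase.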